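`FC(F)(F)[C:7]#[N+:8][S-:4].C/[CH:2]=[N:3]/c1ccc(Cl)cc1>>C[C@H:2]1[S:4][N:8]=[C:7](C(F)(F)F)[N:3]1c1ccc(Cl)cc1`

`N#CC[C:7]#[N+:8][S-:4].C/[CH:2]=[N:3]/c1ccc(Cl)cc1>>C[C@@H:2]1[S:4][N:8]=[C:7](CC#N)[N:3]1c1ccc(Cl)cc1`

The pair shown is made of two reactions of a single class: each time, from left to right as drawn, a 1,3-dipolar cycloaddition of a nitrile sulfide to an imine.

The one change between the two reactions is the group on C7: a trifluoromethyl group in the trifluoromethyl member, a cyanomethyl group in the cyanomethyl member. On the left-hand side of each reaction stand two molecules. One is the nitrile sulfide, a chain of C7, N8 and S4 with a triple bond C7-N8, a formal positive charge on N8 and a formal negative charge on S4. The other is the imine, the same in both members, with a double bond N3-C2, a methyl group on C2 and a chlorophenyl ring on N3. On the right-hand side of each reaction stands one molecule, with a five-membered ring and no formal charges. Its ring runs C2, S4, N8, C7, N3 and back to C2. Two bonds are new there: C7-N3 and S4-C2 form. No pair of atoms loses its bond outright: C7-N8, triple on the left, is a double bond on the right, and N3-C2 drops to a single bond. The changed group sits on C7 on both sides: it stands directly on an atom whose bonds change. In the cyanomethyl member a methylene carbon is the atom bound to C7, and the cyano group is attached to that methylene carbon. In the trifluoromethyl member the carbon bound to C7 carries the three fluorines.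

The four reaction energies are electronic energies, computed at B3LYP-D3(BJ)/def2-SVP; one definition serves both members: right-hand side less left-hand side, taken between the separate, relaxed molecules of the two sides; two reaction energies within 1.0 kcal/mol of each other are too close to call; otherwise the more negative one is named as the lower; the structures of reactants and products were optimised once, in the gas phase, and both media use them.

In the gas phase the trifluoromethyl member shows a reaction energy of -47.1 kcal/mol, the cyanomethyl member one of -46.9 kcal/mol: too close to call, the difference being 0.2 kcal/mol.

Taken in a conductor-like polarizable continuum model of acetonitrile, the reaction energy is -47.3 kcal/mol in the trifluoromethyl member's case and -42.7 kcal/mol in the cyanomethyl member's: the trifluoromethyl member is lower in reaction energy by 4.6 kcal/mol.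

Run the cyanomethyl member's reaction forwards and the trifluoromethyl member's backwards, on paper: the energy of that exchange is the cyanomethyl member's reaction energy less the trifluoromethyl member's.

On going from the gas phase to the conductor-like model of acetonitrile the reaction energy of the trifluoromethyl member shifts by -0.2 kcal/mol, the one of the cyanomethyl member by +4.2 kcal/mol; the difference reads +0.2 kcal/mol in the gas phase and +4.6 kcal/mol in the conductor-like model of acetonitrile and so changes by 4.4 kcal/mol.

For 67 counted pairs from 56 reactions of the class, signs aside, the median is 2.6 kcal/mol for a reaction energy's shift and 1.8 kcal/mol for a difference's change, and 2.4 kcal/mol bounds the change in eight pairs out of ten; for the 51 pairs that can be ranked in the gas phase, the ranking in the conductor-like model of acetonitrile is the same in 48, reversed in 1 and too close to call in 2; the pairs counted for the class include this pair.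

For one more pair from the class, carry the difference in the gas phase over unchanged; eight times out of ten the difference in the conductor-like model of acetonitrile lies within 2.4 kcal/mol of that; of the 51 ranked pairs the ranking survives in 48; for a single reaction energy the median shift is 2.6 kcal/mol: above a difference's 1.8 kcal/mol, yet under twice that; what is measured is the change of medium, not the error of the continuum model.

The rule, applied to this pair, misses by 4.4 kcal/mol, outside the 2.4 kcal/mol allowed; the call is too close in the gas phase; in the conductor-like model of acetonitrile the lower reaction energy belongs to the trifluoromethyl member.

How often such an estimate holds was counted on some computed cases of the class; for further cases it may hold less often.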